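`COC(=O)c1ccc([C@H:5]2[CH:8]=[C:1](C(F)(F)F)[O:9]2)cc1>>COC(=O)c1ccc(/[CH:5]=[CH:8]/[C:1](C(F)(F)F)=[O:9])cc1`

`FC(F)(F)[C:1]1=[CH:8][C@@H:5](F)[O:9]1>>FC(F)(F)[C:1](/[CH:8]=[CH:5]/F)=[O:9]`

The two reactions drawn here belong to one class: read from left to right, each is a four-electron ring opening of a 2H-oxete.

The single change between the two structures is the group on C5: the 4-(methoxycarbonyl)phenyl member has a benzene ring there, with a methyl ester at its para position, and the fluoro member has a fluorine atom. Each reactant is a four-membered ring of one oxygen and three carbons, with one carbon-carbon double bond in the ring. In both, O9 links C1 to C5, and the ring double bond joins C1 and C8. C1 carries a trifluoromethyl group, C8 carries one hydrogen, and C5 carries one hydrogen beside the varied group. The varied group thus stands directly on a reacting atom, the carbon that loses its bond to O9. In both reactions O9-C5 breaks and the ring opens. O9-C1 rises to a double bond, C8-C5 rises to a double bond, and C1-C8 drops to a single bond. In the 4-(methoxycarbonyl)phenyl member the ester stands on the benzene carbon opposite the one bonded to C5, and no bond of the benzene ring or the ester changes. Each product is an open-chain trifluoromethyl ketone with C1 as its carbonyl carbon and O9 as its carbonyl oxygen. Across the new double bond between C8 and C5, the group on C5 stands trans to C1.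

One set of geometries, from B3LYP-D3(BJ)/def2-SVP, serves both kinds of energy, and the harmonic frequencies come from there too; for either member a barrier is the height above the reactant at its lowest located minimum; gaps of 1.0 kcal/mol or less are left uncalled; every barrier below is computed at B3LYP-D3(BJ)/def2-SVP in the gas phase; 298.15 K and 1 atm, ideal gas, are the conditions of the free energies. In electronic energy the calculation gives 16.1 kcal/mol for the 4-(methoxycarbonyl)phenyl member and 17.7 kcal/mol for the fluoro member; the 4-(methoxycarbonyl)phenyl member's is the lower by 1.6 kcal/mol. For the 4-(methoxycarbonyl)phenyl member the barrier in free energy is 15.0 kcal/mol, for the fluoro member it is 16.4 kcal/mol; between the two lies a gap of 1.4 kcal/mol, the 4-(methoxycarbonyl)phenyl member being the lower. With the change of the kind of energy the 4-(methoxycarbonyl)phenyl member's barrier moves by -1.1 kcal/mol and the fluoro member's by -1.3 kcal/mol; the gap, the fluoro member's barrier less the 4-(methoxycarbonyl)phenyl member's, goes from +1.6 kcal/mol to +1.4 kcal/mol: a move of 0.2 kcal/mol. Across 368 counted pairs of 264 reactions in this class, barriers move by 1.9 kcal/mol in the median, gaps by 0.4 kcal/mol, each taken without its sign; in eight of ten pairs the gap moves by 1.0 kcal/mol at most; among the 296 pairs with a called gap in electronic energy the order is the same in free energy for 282, the other way round for none and too close to call for 14; this pair is one of those counted. With a further pair of the class in view, the gap in free energy is usually found within 1.0 kcal/mol of the gap in electronic energy; a barrier by itself moves by 1.9 kcal/mol in the median, at least twice as far as a gap (0.4 kcal/mol); none of these numbers says how accurate the harmonic treatment is. This pair's gap moves by 0.2 kcal/mol, within the 1.0 kcal/mol that eight of ten keep; and the order stands: the lower barrier is the 4-(methoxycarbonyl)phenyl member's in electronic energy and in free energy.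

How often such an estimate holds was counted on some computed cases of the class; for further cases it may hold less often.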